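Look at the drawing and start with the groups: `C[C:8]([CH3:7])=[CH:10][C-:3](C)[N+:4]#[C:1]c1cccc(Cl)c1>>C[C:8](=[CH2:7])/[CH:10]=[C:3](C)\[N:4]=[CH:1]\c1cccc(Cl)c1`. Where does H7 sit? It sits on C7, and C7 is a methyl group on C8. That same C8 carries another methyl group and a double bond to C10, which bears one hydrogen. Next along the chain comes C3, with a methyl group of its own and a formal negative charge. Beside it stands N4 with a formal positive charge, joined by a triple bond to C1, and C1 carries the chlorophenyl ring.

What has to change? H7-C1 forms and H7-C7 breaks. In the product as drawn, C7-C8 rises to a double bond, C10-C3 rises to a double bond, C8-C10 drops to a single bond, and C1-N4 drops to a double bond. As drawn, from left to right, this step is a [1,6] shift of hydrogen from a methyl group, cis to the dipole on the far carbon of the vinyl group, to the nitrile carbon of a C-vinyl nitrile ylide, giving a 2-azatriene.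

You now have two open questions. How high is the barrier for this step, and how far does that number differ from one level to another? The saddle point and the minima on both sides were optimised at B3LYP-D3(BJ)/def2-SVP, and every other level you meet today is a single point on those geometries. Before any energy, fix the terms: the setting, unless another is named: electronic energy, B3LYP-D3(BJ)/def2-SVP, the gas phase, with a barrier measured from the reactant at its lowest located minimum.

In the calculation the step has a barrier that comes to 10.7 kcal/mol above the reactant at its lowest located minimum, in electronic energy at B3LYP-D3(BJ)/def2-SVP in the gas phase. The whole step comes with a reaction energy of -25.1 kcal/mol between the reactant and the product, each at its lowest located minimum, in electronic energy at B3LYP-D3(BJ)/def2-SVP in the gas phase.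

Which level next? Let the basis set alone change. This single point yields a barrier that comes to 12.1 kcal/mol above the reactant at its lowest located minimum, in electronic energy at B3LYP-D3(BJ)/def2-TZVP//B3LYP-D3(BJ)/def2-SVP in the gas phase. Beside it stands a reaction energy of -25.3 kcal/mol between the reactant and the product, each at its lowest located minimum, in electronic energy at B3LYP-D3(BJ)/def2-TZVP//B3LYP-D3(BJ)/def2-SVP in the gas phase. In electronic energy in the gas phase, the change from B3LYP-D3(BJ)/def2-SVP to B3LYP-D3(BJ)/def2-TZVP//B3LYP-D3(BJ)/def2-SVP raises the barrier, counted from the reactant at its lowest located minimum, by 1.4 kcal/mol.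

And if the basis set stays and the name of the functional changes? Here the step has a barrier that comes to 9.0 kcal/mol above the reactant at its lowest located minimum, in electronic energy at PBE0-D3(BJ)/def2-SVP//B3LYP-D3(BJ)/def2-SVP in the gas phase. For the whole step you read a reaction energy of -24.9 kcal/mol between the reactant and the product, each at its lowest located minimum, in electronic energy at PBE0-D3(BJ)/def2-SVP//B3LYP-D3(BJ)/def2-SVP in the gas phase. In electronic energy in the gas phase, the change from B3LYP-D3(BJ)/def2-SVP to PBE0-D3(BJ)/def2-SVP//B3LYP-D3(BJ)/def2-SVP lowers the barrier, counted from the reactant at its lowest located minimum, by 1.7 kcal/mol.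

What about a level where both names change? This single point yields a barrier that comes to 13.8 kcal/mol above the reactant at its lowest located minimum, in electronic energy at ωB97X-D/def2-TZVP//B3LYP-D3(BJ)/def2-SVP in the gas phase. With it comes a reaction energy of -25.3 kcal/mol between the reactant and the product, each at its lowest located minimum, in electronic energy at ωB97X-D/def2-TZVP//B3LYP-D3(BJ)/def2-SVP in the gas phase. In electronic energy in the gas phase, the change from B3LYP-D3(BJ)/def2-SVP to ωB97X-D/def2-TZVP//B3LYP-D3(BJ)/def2-SVP raises the barrier, counted from the reactant at its lowest located minimum, by 3.1 kcal/mol.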